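In `C[C:9](C)(/[CH:2]=[CH:1]/C=O)[O:4][C:6](C(F)(F)F)=[NH:5]>>C[C:9](C)=[CH:2][C@@H:1](C=O)[NH:5][C:6](C(F)(F)F)=[O:4]`, the bond N5-C1 has to form and the bond O4-C9 has to break. Reading across the drawing, C6-O4 rises to a double bond and N5-C6 drops to a single bond. Along the carbon chain, C9-C2 rises to a double bond and C2-C1 drops to a single bond.

The step drawn here, read from left to right, is a [3,3]-sigmatropic rearrangement of an allylic imidate to an amide (the Overman type).

At which level was the saddle point between these two structures found? It was optimised at B3LYP-D3(BJ)/def2-SVP in the gas phase, as were the minima on both sides. At that saddle point the reacting atoms N5, C6, O4, C9, C2 and C1 form a ring of six atoms, in the chair shape. Every other level named below is a single point on those geometries.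

How high is the barrier at the level of the geometry itself? What follows is electronic energy at B3LYP-D3(BJ)/def2-SVP in the gas phase, with each barrier counted from the reactant at its lowest located minimum, wherever nothing else is named. The step from the imidate needs a 28.0 kcal/mol barrier in electronic energy above the reactant at its lowest located minimum at B3LYP-D3(BJ)/def2-SVP in the gas phase.

What do the other two levels give for the same step? One single point yields a 30.1 kcal/mol barrier in electronic energy above the reactant at its lowest located minimum at B3LYP/6-31G(d)//B3LYP-D3(BJ)/def2-SVP in the gas phase. The remaining single point returns a 32.2 kcal/mol barrier in electronic energy above the reactant at its lowest located minimum at PBE0-D3(BJ)/def2-SVP//B3LYP-D3(BJ)/def2-SVP in the gas phase.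

What about the two ends of the path, the imidate and the amide? The whole step comes to a -18.1 kcal/mol reaction energy in electronic energy between the reactant and the product, each at its lowest located minimum at B3LYP-D3(BJ)/def2-SVP in the gas phase. The first single point gives a -17.2 kcal/mol reaction energy in electronic energy between the reactant and the product, each at its lowest located minimum at B3LYP/6-31G(d)//B3LYP-D3(BJ)/def2-SVP in the gas phase. The second gives a -20.0 kcal/mol reaction energy in electronic energy between the reactant and the product, each at its lowest located minimum at PBE0-D3(BJ)/def2-SVP//B3LYP-D3(BJ)/def2-SVP in the gas phase.

By how much does each barrier differ from the one at the level of the geometry? Taking the single points in the same sequence, with B3LYP-D3(BJ)/def2-SVP as the reference, B3LYP/6-31G(d)//B3LYP-D3(BJ)/def2-SVP gives a barrier, counted from the reactant at its lowest located minimum, that is 2.1 kcal/mol higher, in electronic energy in the gas phase. For the remaining level, with B3LYP-D3(BJ)/def2-SVP as the reference, PBE0-D3(BJ)/def2-SVP//B3LYP-D3(BJ)/def2-SVP gives a barrier, counted from the reactant at its lowest located minimum, that is 4.2 kcal/mol higher, in electronic energy in the gas phase.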